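Which bonds have to be made and which broken in this step: `CC[c:6]1o[cH:1][cH:8][cH:9]1.N#C[C:2]#[C:4]C#N>>CC[C@:6]12O[C@H:1]([CH:8]=[CH:9]1)[C:4](C#N)=[C:2]2C#N`?

The step drawn here, read from left to right, is a Diels-Alder reaction with an alkyne as the dienophile.

C6-C2 and C1-C4 are the bonds that form, and the drawing marks no bond as gone: the other changes are changes of order. C2-C4 is a triple bond on the left and a double bond on the right. In the ring of the left-hand molecule, C6-C9 drops to a single bond, C8-C1 drops to a single bond, and C9-C8 rises to a double bond. One reactant is a furan, a five-membered ring of one oxygen and the four carbons C6, C9, C8 and C1, with the oxygen joined to both C6 and C1. An ethyl group sits on C6, and C1 carries a hydrogen. The other reactant is a chain in which C2 and C4 each carry a cyano group. The product is one bicyclic molecule. C6, C9, C8, C1, C4 and C2 make up its six-membered ring, and the oxygen bridges C6 and C1 across that ring. C6 has the ethyl group, the oxygen, C9 and C2 as its four neighbours; C1 has the hydrogen, the oxygen, C8 and C4.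

Both levels are run on one set of geometries, from B3LYP-D3(BJ)/def2-SVP; all energies are electronic energies in the gas phase; a reaction energy is the difference between the separate, relaxed molecules of the two sides. This step's reaction energy reads -7.8 kcal/mol at B3LYP/def2-SVP and -17.2 kcal/mol at B3LYP-D3(BJ)/def2-SVP; that is a shift of -9.4 kcal/mol. In this class, with 121 steps counted, the median shift is -8.6 kcal/mol and eight of ten fall between -10.8 kcal/mol and -6.9 kcal/mol; this step is among those counted and lies inside that span. As to a further step of the class, the class's rule gives that step's reaction energy at B3LYP-D3(BJ)/def2-SVP as the one at B3LYP/def2-SVP less 8.6 kcal/mol, with a margin of 2.2 kcal/mol, that span's farthest reach from its median; that margin is on the change of level alone. Applied to this step, the rule turns -7.8 kcal/mol into -16.4 kcal/mol (less 8.6 kcal/mol); the calculation at B3LYP-D3(BJ)/def2-SVP has -17.2 kcal/mol, a gap of 0.8 kcal/mol, inside the margin.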